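How high is the barrier when this sulfur-oxygen compound adds to the fluorinated alkene, and how far does that barrier differ from one setting to another?

Let us begin with the drawing: `C/[C:4](C1OCCO1)=[S+:9]\[O-:3].FC(F)(F)[CH:8]=[CH2:5]>>C[C@:4]1(C2OCCO2)[S:9][O:3][C@H:8](C(F)(F)F)[CH2:5]1`. In the left-hand molecule, C4 bears a methyl group and a dioxolane ring, joined through the ring carbon that stands between the two ring oxygens. C4 is double-bonded to S9, and S9 bears O3, with a formal positive charge on S9 and a formal negative charge on O3. So three atoms in a row, C4, S9 and O3, form the reacting end of this molecule. In the alkene, C8 bears the trifluoromethyl group and one hydrogen, and C5 is the methylene end.

Now read across to the right. The product holds a ring of five atoms: going round, C4, S9, O3, C8 and C5. C4, S9 and O3 supply three of these atoms, and C8 and C5 supply the other two. Two new bonds close the ring. C4-C5 forms, joining the carbon with the methyl group to the methylene end. O3-C8 forms, joining the oxygen to the carbon with the trifluoromethyl group. C4-S9 drops to a single bond, and C5-C8 drops to a single bond. S9 and O3 are drawn neutral in the product, and S9 still stands between C4 and O3. Each of C4, C5 and C8 goes from three neighbours to four, and O3 goes from one neighbour to two. C4 and C8 each end up with four different groups, so the product has two stereocentres. No bond of the methyl group, the dioxolane ring or the trifluoromethyl group changes. In the calculated transition state the reacting atoms form a ring of five atoms, and its shape is exo.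

The height of the barrier for this step is the next question, and for that we turn to the calculation.

No structure was relaxed in a solvent: each number there rests on single points at the gas-phase geometries and is set against the gas phase; energies are electronic, at B3LYP-D3(BJ)/def2-SVP, the barrier counted from the complex of the two partners; 0.5 kcal/mol or less counts as about the same. For this step the calculation gives a barrier of 19.4 kcal/mol in the gas phase. In acetonitrile the conductor-like model raises the barrier by 0.2 kcal/mol and SMD lowers it by 0.6 kcal/mol: the first counts as about the same as in the gas phase. In toluene the conductor-like model raises the barrier by 0.1 kcal/mol and SMD lowers it by 0.2 kcal/mol: both count as about the same as in the gas phase. In the conductor-like model the barrier comes out about the same in acetonitrile and in toluene: 0.1 kcal/mol apart. Charges are IAO charges. The labelled atoms are C4, the carbon with the methyl group and the dioxolane ring, then S9 and O3 attached to it, and the alkene carbons C8 and C5; at them C4-C5 forms, O3-C8 forms, C4-S9 drops to a single bond and C5-C8 drops to a single bond. Signs aside, the labelled atoms bear 0.45 e less charge at the transition state than at the reactant end of the path. In every 100 steps computed alike whose labelled atoms bear over 0.10 e less charge, signs aside, at the transition state, acetonitrile in the conductor-like model lowers the barrier in 31, raises it in 33 and leaves it about the same in 36: this step belongs to the 36 with about the same barrier; in SMD acetonitrile lowers this step's barrier. Oxidised sulfur needs a larger basis than def2-SVP. With the geometries unchanged, a better level, ωB97M-V/def2-TZVP, gives this step a gas-phase barrier of 28.0 kcal/mol.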